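In `C/[CH:3]=[N+:6](/C)[O-:8]`, C3 carries a methyl group and a hydrogen, N6 carries a methyl group and the formal positive charge, and O8 bears the formal negative charge. In `c1coc(C[C:9]#[CH:5])n1`, the terminal carbon C5 carries a hydrogen, and C9 carries a methylene link to a five-membered ring that holds oxygen and nitrogen. The whole step is drawn as `C/[CH:3]=[N+:6](/C)[O-:8].c1coc(C[C:9]#[CH:5])n1>>C[C@@H:3]1[N:6](C)[O:8][C:9](Cc2ncco2)=[CH:5]1`. The step drawn here, read from left to right, is a 1,3-dipolar cycloaddition of a nitrone to an alkyne. C3-C5 and O8-C9 form and close a five-membered ring of C3, N6, O8, C9 and C5. C3-N6 drops to a single bond, and C5-C9 drops to a double bond.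

The forecaster reasoned that the methylene link should keep the ring out of conjugation with the triple bond. It reasoned that the ring should then polarise the alkyne only weakly and that plain orbital overlap should govern the barrier. The forecaster judged that the nitrone should be neither strongly nucleophilic nor strongly electrophilic. The forecaster thought that bending the linear alkyne carbons should cost some energy on the way up. From the structures one would expect the barrier of an ordinary unactivated addition. The forecaster argued that the driving force should come from trading an alkyne pi bond and the carbon-nitrogen pi bond for two new single bonds. It reasoned that a ring double bond should remain and that the reaction should run downhill.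

For what comes next, energies are given in electronic energy at ωB97M-V/def2-TZVP//B3LYP-D3(BJ)/def2-SVP in the gas phase and a barrier is counted from the separated molecules, unless something else is named. The saddle point stands at a barrier of 12.1 kcal/mol above the separated molecules, in electronic energy at ωB97M-V/def2-TZVP//B3LYP-D3(BJ)/def2-SVP in the gas phase. The blind forecast of 17.0 kcal/mol for the barrier in electronic energy above the separated molecules at ωB97M-V/def2-TZVP//B3LYP-D3(BJ)/def2-SVP in the gas phase came out 4.9 kcal/mol too high.

The same saddle point can be quoted in other kinds of energy. With zero-point energy included, the calculation has a barrier of 13.5 kcal/mol above the separated molecules, in electronic energy with zero-point energy at ωB97M-V/def2-TZVP//B3LYP-D3(BJ)/def2-SVP in the gas phase. Enthalpy yields a barrier of 12.8 kcal/mol above the separated molecules, in enthalpy at ωB97M-V/def2-TZVP//B3LYP-D3(BJ)/def2-SVP in the gas phase. The harmonic free energy comes to a barrier of 26.9 kcal/mol above the separated molecules, in free energy (harmonic, 1 atm) at ωB97M-V/def2-TZVP//B3LYP-D3(BJ)/def2-SVP in the gas phase. Treating the low modes after Grimme gives a barrier of 27.4 kcal/mol above the separated molecules, in free energy (low modes after Grimme, 1 atm) at ωB97M-V/def2-TZVP//B3LYP-D3(BJ)/def2-SVP in the gas phase. The standard state of a free energy for dissolved species fixes the reference concentration of each molecule, conventionally on the molar scale in place of a fixed gas pressure. On the molar standard state, the harmonic treatment gives a barrier of 25.0 kcal/mol above the separated molecules, in free energy (harmonic, 1 M) at ωB97M-V/def2-TZVP//B3LYP-D3(BJ)/def2-SVP in the gas phase. The low-mode treatment on that standard state gives a barrier of 25.5 kcal/mol above the separated molecules, in free energy (low modes after Grimme, 1 M) at ωB97M-V/def2-TZVP//B3LYP-D3(BJ)/def2-SVP in the gas phase.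

The complex of the two partners offers a second zero for the count. From it the saddle point stands at a barrier of 19.2 kcal/mol above the complex of the two partners, in electronic energy at ωB97M-V/def2-TZVP//B3LYP-D3(BJ)/def2-SVP in the gas phase. The molar free energy counted from that complex is a barrier of 22.8 kcal/mol above the complex of the two partners, in free energy (harmonic, 1 M) at ωB97M-V/def2-TZVP//B3LYP-D3(BJ)/def2-SVP in the gas phase. The two zeros are separated by the binding of the partners in the complex. Counted from the complex of the two partners the barrier in electronic energy at B3LYP-D3(BJ)/def2-SVP in the gas phase is 10.8 kcal/mol higher than counted from the separated molecules. One caution: in a basis of this size each partner borrows the other's basis functions once the two are close, which lowers the complex and the transition state by a few kcal/mol against the separated molecules (basis-set superposition).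

Past the saddle point the path runs on to the product. The step ends with a reaction energy that comes to -44.3 kcal/mol between the minima at the two ends of the path, in electronic energy at ωB97M-V/def2-TZVP//B3LYP-D3(BJ)/def2-SVP in the gas phase. The geometry method alone has a reaction energy that comes to -40.3 kcal/mol between the minima at the two ends of the path, in electronic energy at B3LYP-D3(BJ)/def2-SVP in the gas phase. The separated species show a reaction energy that comes to -51.4 kcal/mol between the separate, relaxed molecules of the two sides, in electronic energy at ωB97M-V/def2-TZVP//B3LYP-D3(BJ)/def2-SVP in the gas phase. The blind forecast of -31.0 kcal/mol for the reaction energy in electronic energy between the separate, relaxed molecules of the two sides at ωB97M-V/def2-TZVP//B3LYP-D3(BJ)/def2-SVP in the gas phase came out 20.4 kcal/mol too high.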